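`C[Si](C)(C)C[C@:1]1(C)[CH:4]=[CH:9][O:8]1>>C[Si](C)(C)C/[C:1](C)=[CH:4]/[CH:9]=[O:8]`

`CC(C)(C)[C@:1]1(C)[CH:4]=[CH:9][O:8]1>>CC(C)(C)/[C:1](C)=[CH:4]/[CH:9]=[O:8]`

Each of the two reactions drawn here, read from left to right, is a four-electron ring opening of a 2H-oxete.

One change between the two structures: C1 bears a (trimethylsilyl)methyl group in the (trimethylsilyl)methyl member and a tert-butyl group in the tert-butyl member. Each reactant is a four-membered ring of C1, C4, C9 and O8, with a double bond between C4 and C9. O8 links C9 back to C1, the saturated ring carbon. C1 is a stereocentre, holding a methyl group beside the changed group. So the changed group sits directly on an atom that loses a bond. In the (trimethylsilyl)methyl member, a methylene carbon stands between C1 and silicon, which carries three methyl groups. In the tert-butyl member, a quaternary carbon bonded to C1 carries three methyl groups.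

For both members, O8-C1 breaks and the ring opens. No bond forms between atoms that were unbonded. O8-C9 rises to a double bond, C4-C1 rises to a double bond, and C9-C4 drops to a single bond. Each product is an open-chain unsaturated aldehyde: C9 is the aldehyde carbon, O8 its oxygen, and C1 an alkene carbon that keeps its methyl group and the changed group.

The energies at both levels rest on the geometries optimised at B3LYP-D3(BJ)/def2-SVP; for either member a barrier is the height above the reactant at its lowest located minimum; which barrier is the lower is said only for gaps over 1.0 kcal/mol; the kind of energy and the medium stay the same throughout: electronic energy, in the gas phase.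

The barriers at M06-2X/def2-TZVP are 20.2 kcal/mol for the (trimethylsilyl)methyl member and 30.2 kcal/mol for the tert-butyl member; between the two lies a gap of 10.0 kcal/mol, the (trimethylsilyl)methyl member being the lower.

At ωB97M-V/def2-TZVP one finds a barrier of 18.2 kcal/mol for the (trimethylsilyl)methyl member and of 27.5 kcal/mol for the tert-butyl member; the (trimethylsilyl)methyl member's is the lower by 9.3 kcal/mol.

The change from M06-2X/def2-TZVP to ωB97M-V/def2-TZVP moves the (trimethylsilyl)methyl member's barrier by -2.0 kcal/mol and the tert-butyl member's by -2.7 kcal/mol; taken as the tert-butyl member's barrier less the (trimethylsilyl)methyl member's, the gap is +10.0 kcal/mol at M06-2X/def2-TZVP and +9.3 kcal/mol at ωB97M-V/def2-TZVP, a move of 0.7 kcal/mol.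

For the 368 pairs counted in this class, which 264 reactions make up, the sizes of the moves have these medians: 2.6 kcal/mol for a barrier, 0.2 kcal/mol for a gap; for eight of ten gaps the move is 0.4 kcal/mol or less; the order that is called at M06-2X/def2-TZVP, in 296 pairs, stands at ωB97M-V/def2-TZVP in 288, is turned round in none and is too close to call in 8; this pair is one of those counted.

For a further pair of this class, what the gap is at M06-2X/def2-TZVP serves as the estimate at ωB97M-V/def2-TZVP, and eight of ten stay within 0.4 kcal/mol of that; a barrier by itself moves by 2.6 kcal/mol in the median, at least twice as far as a gap (0.2 kcal/mol); the 0.4 kcal/mol comes from the spread of the gaps' moves and says nothing of the error of either level.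

This pair's own move of the gap, 0.7 kcal/mol, lies beyond the 0.4 kcal/mol that covers eight cases of ten; and the order stands: the lower barrier is the (trimethylsilyl)methyl member's at M06-2X/def2-TZVP and at ωB97M-V/def2-TZVP.

How often such an estimate holds was counted on some computed cases of the class; for further cases it may hold less often.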